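Let us look at what sits around the reacting atoms in `COC(=O)[C:2](C)=[N+:5]=[N-:8].c1cc(C[C:6]#[CH:1])co1>>COC(=O)[C@:2]1(C)[N:5]=[N:8][CH:1]=[C:6]1Cc1ccoc1`. C2 carries a methyl group and an ester group and is bonded to N5, with N8 at the end of the chain. C1 is the terminal alkyne carbon with its hydrogen, and C6 carries the methylene group that leads to the furan ring. The step drawn here, read from left to right, is a 1,3-dipolar cycloaddition of a diazo compound to an alkyne. Two bonds form, C2-C6 and N8-C1, and C2-N5 drops to a single bond while C1-C6 drops from a triple to a double bond. The product ring holds five atoms: C2, N5, N8, C1 and C6.

From these structures the forecaster expected the ester to make C2 electrophilic and C1 to be the better nucleophilic end of the alkyne; it was probably mistaken about C2, since the carbon of a diazo compound is normally its nucleophilic end. The forecaster reasoned that the drawn pairing would suit the electronics, but that does not follow from its premise, which would join C2 to C1 rather than to C6. It thought that bringing the two substituted ends together would exact a price. The forecaster judged the s-trans ester to be slightly less favourable than the alternative. The forecaster concluded that these costs would push the barrier up a little. For the overall change, two sigma bonds replacing two pi bonds should make the step strongly exothermic. The forecaster expected the product ring with its quaternary carbon to leave some lost conjugation unrecovered.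

To put a height on the climb, we settle our terms: what follows is electronic energy at ωB97M-V/def2-TZVP on geometries from B3LYP-D3(BJ)/def2-SVP in the gas phase, with each barrier counted from the separated molecules, wherever nothing else is named. The saddle point then stands at a barrier of 17.0 kcal/mol at ωB97M-V/def2-TZVP//B3LYP-D3(BJ)/def2-SVP in the gas phase, in electronic energy, above the separated molecules. The blind forecast of 18.5 kcal/mol for the barrier in electronic energy above the separated molecules at ωB97M-V/def2-TZVP//B3LYP-D3(BJ)/def2-SVP in the gas phase turned out 1.5 kcal/mol too high, which counts as a hit.

Now we go through the kinds of energy on the board. Zero-point energy is the vibrational energy that a molecule keeps even in its lowest vibrational state. With that term included, we reach a barrier of 18.1 kcal/mol at ωB97M-V/def2-TZVP//B3LYP-D3(BJ)/def2-SVP in the gas phase, in electronic energy with zero-point energy, above the separated molecules. Next we write a barrier of 17.5 kcal/mol at ωB97M-V/def2-TZVP//B3LYP-D3(BJ)/def2-SVP in the gas phase, in enthalpy, above the separated molecules. Moving to free energy, we have a barrier of 31.9 kcal/mol at ωB97M-V/def2-TZVP//B3LYP-D3(BJ)/def2-SVP in the gas phase, in free energy (harmonic, 1 atm), above the separated molecules. The treatment of the low modes gives a barrier of 32.6 kcal/mol at ωB97M-V/def2-TZVP//B3LYP-D3(BJ)/def2-SVP in the gas phase, in free energy (low modes after Grimme, 1 atm), above the separated molecules. The change of standard state comes last, with a barrier of 30.0 kcal/mol at ωB97M-V/def2-TZVP//B3LYP-D3(BJ)/def2-SVP in the gas phase, in free energy (harmonic, 1 M), above the separated molecules and a barrier of 30.7 kcal/mol at ωB97M-V/def2-TZVP//B3LYP-D3(BJ)/def2-SVP in the gas phase, in free energy (low modes after Grimme, 1 M), above the separated molecules.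

Turning to the level of theory, with the saddle point and the minima on both sides kept as optimised at B3LYP-D3(BJ)/def2-SVP, the barrier in electronic energy above the separated molecules in the gas phase comes to 12.1 kcal/mol at B3LYP-D3(BJ)/def2-SVP, 10.5 kcal/mol at B3LYP-D3(BJ)/6-31G(d), 16.7 kcal/mol at M06-2X/6-311+G(d,p), 14.9 kcal/mol at M06-2X/6-31G(d) and 17.0 kcal/mol at ωB97M-V/def2-TZVP. On the board we mark each shift against the geometry's own method. Set against B3LYP-D3(BJ)/def2-SVP, B3LYP-D3(BJ)/6-31G(d)//B3LYP-D3(BJ)/def2-SVP lowers the barrier, counted from the separated molecules, by 1.6 kcal/mol; both barriers are in electronic energy in the gas phase. Set against B3LYP-D3(BJ)/def2-SVP, M06-2X/6-31G(d)//B3LYP-D3(BJ)/def2-SVP raises the barrier, counted from the separated molecules, by 2.8 kcal/mol; both barriers are in electronic energy in the gas phase. Set against B3LYP-D3(BJ)/def2-SVP, M06-2X/6-311+G(d,p)//B3LYP-D3(BJ)/def2-SVP raises the barrier, counted from the separated molecules, by 4.6 kcal/mol; both barriers are in electronic energy in the gas phase.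

Now we follow the step to where it leads. The path ends with a reaction energy of -42.5 kcal/mol at ωB97M-V/def2-TZVP//B3LYP-D3(BJ)/def2-SVP in the gas phase, in electronic energy, between the minima at the two ends of the path. We also write a reaction energy of -37.7 kcal/mol at B3LYP-D3(BJ)/def2-SVP in the gas phase, in electronic energy, between the minima at the two ends of the path. Beside these we have a reaction energy of -52.1 kcal/mol at ωB97M-V/def2-TZVP//B3LYP-D3(BJ)/def2-SVP in the gas phase, in electronic energy, between the separate, relaxed molecules of the two sides. The blind forecast of -36.0 kcal/mol for the reaction energy in electronic energy between the separate, relaxed molecules of the two sides at ωB97M-V/def2-TZVP//B3LYP-D3(BJ)/def2-SVP in the gas phase turned out 16.1 kcal/mol too high.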